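The reaction `FC(F)[C:7]1=[CH:4]CCC[C@H:6]1[N:1]=[N+:3]=[N-:9]>>FC(F)[C:7]1=[CH:6]CCC[C@@H:4]1[N:9]=[N+:3]=[N-:1]` has one bond to make, N9-C4, and one to break, N1-C6. As drawn, from left to right, this step is a [3,3]-sigmatropic shift of an allylic azide (Winstein rearrangement). The two sides of this step are mirror images of one molecule, which a drawing without stereo marks does not show: the step is degenerate. The reactant is a six-membered carbon ring made up of C7, C4, three methylene groups and C6. C7 carries the difluoromethyl group, has no hydrogen and is joined to both C4 and C6. C4 and C6 each carry one hydrogen, and C6 also carries the azide chain through N1, with N3 in the middle at a formal positive charge and N9 at the terminal position at a formal negative charge. The ring double bond of the reactant is C7-C4, and C6 is its stereocentre. In the reactant, N9 and C4 stand at the two ends of a chain of six atoms: N9, N3, N1, C6, C7, C4. In the product, C7-C4 drops to a single bond and C6-C7 rises to a double bond. The azide chain of the product stands on C4 through N9, and N1 is its terminal atom with the formal negative charge. C4 is the stereocentre of the product. Every structure stays as optimised in the gas phase; a solvent model changes the energy alone; every barrier is taken from the reactant at its lowest located minimum; all barriers rest on electronic energies from B3LYP-D3(BJ)/def2-SVP. For this step the calculation gives a barrier of 24.3 kcal/mol in the gas phase and of 22.8 kcal/mol in a conductor-like polarizable continuum model of acetonitrile: a change of -1.5 kcal/mol. With 140 steps of this class counted, the median shift of the barrier is -1.7 kcal/mol; eight of ten lie between -2.6 kcal/mol and -0.7 kcal/mol; this step is not one of the counted; it lies within that span; this step carries the note above, and most steps with such a note were left out of such counts. If a further step of this class is in question, take 1.7 kcal/mol off its barrier in the gas phase to estimate the one in the conductor-like model of acetonitrile; that estimate has a margin of 1.0 kcal/mol (so far does the span reach from its median); the margin takes up the spread of the shift: how near a continuum model comes to a real solvent is another matter; more than half of the median shift is margin here (1.0 kcal/mol of 1.7 kcal/mol): the direction carries to a further step, the size much less so. Worked through for this step, 24.3 kcal/mol less 1.7 kcal/mol equals 22.6 kcal/mol; the barrier computed in the conductor-like model of acetonitrile is 22.8 kcal/mol; the two lie 0.2 kcal/mol apart, inside the margin; with nothing taken off the gap would be 1.5 kcal/mol.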